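What happens when this nitrile sulfide meets this alkyne, and how high is the barrier from one setting to the next?

Start with the two partners as drawn. In `Fc1ccccc1[C:8]#[N+:6][S-:5]`, C8 carries a phenyl ring with a fluorine on the ring position next to the point of attachment. C8 is triply bonded to N6, which bears a formal positive charge, and N6 holds S5, which bears a formal negative charge. In `[CH:1]#[C:4]C(C)=O`, the alkyne carbon C4 carries an acetyl group and the alkyne carbon C1 carries a hydrogen.

The whole step reads `Fc1ccccc1[C:8]#[N+:6][S-:5].CC(=O)[C:4]#[CH:1]>>CC(=O)[c:4]1[c:8](-c2ccccc2F)[n:6][s:5][cH:1]1`.

The chain C8, N6, S5 has three atoms and two ends, C8 and S5, and the alkyne offers the pair C4 and C1. The product `CC(=O)[c:4]1[cH:1][s:5][n:6][c:8]1-c1ccccc1F` holds a five-membered ring. Walk around it from S5: C1, C4, C8, N6, and back to S5. Reading the labels this way, C8-C4 forms and S5-C1 forms, so the carbon with the aryl group meets the carbon with the acetyl group, and sulfur meets the carbon with the hydrogen. Two bonds form and none breaks. C8-N6 and C4-C1, both triple as drawn in the partners, stand as ring bonds in the product. The formal charges on N6 and S5 are absent from the product as drawn. The acetyl group and the aryl group end up on neighbouring ring carbons, and neither group appears among the bonds that change.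

No structure was relaxed in a solvent: each number there rests on single points at the gas-phase geometries and is set against the gas phase; energies are electronic, at B3LYP-D3(BJ)/def2-SVP, the barrier counted from the complex of the two partners; 0.5 kcal/mol or less counts as about the same.

The calculation gives this addition a barrier of 10.4 kcal/mol in the gas phase.

In the conductor-like model acetonitrile raises the barrier by 0.6 kcal/mol and toluene raises it by 0.3 kcal/mol: the second counts as about the same as in the gas phase.

The atom C1 keeps its hydrogen on the way from the alkyne to the product.

In SMD acetonitrile raises the barrier by 0.8 kcal/mol and toluene raises it by 0.6 kcal/mol.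

For each solvent the two continuum models, the conductor-like one and SMD, give barriers within 0.5 kcal/mol of each other.

The fluorine stays on the phenyl ring on C8 from start to end of the step.

Charges are IAO charges.

The labelled atoms are, as drawn, C8, N6 and S5 of the nitrile sulfide and C4 and C1 of the alkyne; at them C8-C4 and S5-C1 form, while C8-N6 and C4-C1, triple in the partners, become bonds of the product ring.

At the transition state the labelled atoms bear 0.17 e more charge, signs aside, than at the reactant end of the path.

In every 100 steps computed alike whose labelled atoms bear over 0.10 e more charge, signs aside, at the transition state, acetonitrile in the conductor-like model lowers the barrier in 64, raises it in 15 and leaves it about the same in 21: this step belongs to the 15 with the higher barrier; in SMD acetonitrile raises this step's barrier.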